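`CS[C:2]([O:1][CH2:9][CH:7]=[CH2:8])=[S:6]`

The ring of atoms in which the bonds change holds six members, C2, O1, C9, C7, C8 and S6, and the step is drawn as `CS[C:2]([O:1][CH2:9][CH:7]=[CH2:8])=[S:6]>>CS[C:2](=[O:1])[S:6][CH2:8][CH:7]=[CH2:9]`. The step drawn here, read from left to right, is a [3,3] rearrangement of an O-allylic thiono compound to the S-allylic thiolo compound, drawn as one step. The reactant `[CH2:8]=[CH:7][CH2:9][O:1][C:2](=[S:6])SC` is a xanthate ester, with its allyl group on oxygen. The product `[CH2:9]=[CH:7][CH2:8][S:6][C:2](=[O:1])SC` is a dithiocarbonate, with its allyl group on sulfur. New on the product side is S6-C8, which joins the sulfur to the carbon at the end of the alkene in the reactant. Gone is O1-C9, the bond from oxygen to the methylene carbon of the allyl group. C2-O1 rises to a double bond and S6-C2 drops to a single bond. C9-C7 rises to a double bond and C7-C8 drops to a single bond. C2 bears a methylthio group. C7 bears one hydrogen, C8 and C9 bear two each, and the allyl chain carries no further substituent.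

The class is one in which one molecule becomes another; a single level serves throughout, B3LYP-D3(BJ)/def2-SVP in the gas phase, for geometries and harmonic frequencies too; both reaction energies are taken between the reactant and the product, each at its lowest located minimum, the reactant side's energy being taken off the product side's. This step's reaction energy: -13.0 kcal/mol in electronic energy, -14.1 kcal/mol with zero-point energy; the correction is -1.1 kcal/mol. Zero-point energy is what vibrations hold even at absolute zero; the number of molecules stays the same, so no free motion is traded for vibration: the correction comes from vibrations that have grown stiffer or softer. Over all 14,077 computed steps in which one molecule becomes another, whatever their class, none larger than 26 non-hydrogen atoms, the median of the corrections is 0.0 kcal/mol and four in five fall between -0.9 kcal/mol and +1.8 kcal/mol; where no class is known, nothing is added to the electronic reaction energy; keep a margin of 1.8 kcal/mol. In this one class 344 steps are counted: median correction -0.8 kcal/mol, four fifths of them between -1.0 kcal/mol and -0.7 kcal/mol; the step told here stands under that range. The class's rule gives a further step's reaction energy with zero-point energy as its electronic reaction energy less 0.8 kcal/mol, give or take 0.2 kcal/mol, as far as that range reaches from the median; neither margin says how accurate a reaction energy is at this level: each measures the spread of the correction. Here the rule by the count of molecules leaves -13.0 kcal/mol as it stands, and the calculation gives -14.1 kcal/mol: a gap of 1.1 kcal/mol, inside that rule's margin of 1.8 kcal/mol. With the class's median instead, -13.0 kcal/mol less 0.8 kcal/mol makes -13.8 kcal/mol, 0.3 kcal/mol away from the computed -14.1 kcal/mol, outside the class's margin of 0.2 kcal/mol; the nearer estimate is the class's.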